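In `[N-:2]=[N+:7]=[O:4].c1coc(C[C:5]#[CH:3])n1>>c1coc(C[c:5]2[o:4][n:7][n:2][cH:3]2)n1` the bonds to be made are O4-C5 and N2-C3, and the bonds to be broken are one link of the double bond O4-N7, which drops to a single bond, and one link of the triple bond C5-C3, which drops to a double bond. The step drawn here, read from left to right, is a 1,3-dipolar cycloaddition of nitrous oxide to an alkyne. Nitrous oxide, `[N-:2]=[N+:7]=[O:4]`, is drawn as a chain of three atoms: N2 at one end bears the formal negative charge, N7 in the middle bears the formal positive charge, and O4 stands at the other end. The alkyne, `c1coc(C[C:5]#[CH:3])n1`, has a terminal C3 that carries one hydrogen. Its C5 carries a methylene group, and that group links it to a five-membered ring of three carbons, one oxygen and one nitrogen, at the ring carbon lying between the oxygen and the nitrogen. The product, `c1coc(C[c:5]2[cH:3][n:2][n:7][o:4]2)n1`, has a new five-membered ring of C5, O4, N7, N2 and C3, in which C5 bears O4 and the methylene group, C3 bears N2 and its hydrogen, and no formal charge remains. Harmonic frequencies, geometries and energies all come from B3LYP-D3(BJ)/def2-SVP, gas phase; both barriers are heights above the separated molecules; throughout this class two molecules meet at the saddle point. Vibrations keep half a quantum each even at absolute zero: the zero-point energy; its change on the way to the saddle point goes into the barrier. This step's barrier is 22.5 kcal/mol in electronic energy and 23.1 kcal/mol with zero-point energy: a correction of +0.6 kcal/mol. Four in five corrections among 119 counted steps of this class fall between +0.5 kcal/mol and +0.7 kcal/mol; the median is +0.6 kcal/mol; the step told here lies inside that range. To estimate a further step of this class, add 0.6 kcal/mol to its electronic barrier and expect to be within 0.1 kcal/mol, as for at least four in five counted steps. For this step the sum is 23.1 kcal/mol, the computed barrier 23.1 kcal/mol: a gap of 0.0 kcal/mol, inside the margin.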